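What the forecaster could see was limited to the drawn structures, the bonds that change, and the level and medium of the calculation to come; no energy, length or bond order was in view. The reactant is the bicyclic ether `C1[C@@H]2C[C@@H:7]2[CH2:9][O:3]1`, a five-membered ring containing O3 and sharing an edge with a cyclopropane. The product is `C(C1C[CH2:7]1)[O+:3]=[CH-:9]`, in which C9 keeps one hydrogen and its link to O3 and nothing else. Three events connect them. C9-C7 breaks, which opens the five-membered ring. C9-H9 breaks as well. C7-H9 forms, so that C7 becomes a methylene carbon of the cyclopropane. The three reacting atoms C9, H9 and C7 make up a ring of three atoms at the transition state.

The forecaster reasoned that the step is the reverse of a carbene inserting into a carbon-hydrogen bond. It reasoned that such an insertion should cost almost nothing and should release a great deal of energy. The barrier of the reverse process was therefore expected to lie close above the whole energy cost of the reaction. That cost was expected to be the net loss of one strong bond, since two bonds go and one comes. The forecaster thought that donation from the lone pair of the oxygen into the divalent carbon would give back only part of it. From the same argument the forecaster concluded that the transition state should be late, looking like the carbene next to the bond it would insert into. The ring bond was accordingly expected to be largely gone at that point, and the migrating hydrogen was expected to bridge the two carbons with its old bond stretched.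

Turning to the geometry of the saddle point, the calculation gives lengths of 1.32 Å for C7-H9 and 1.28 Å for C9-H9 and 2.16 Å for C9-C7 at the transition state. For reference, the starting ether has a C9-C7 distance of 1.52 Å at the reactant end of the path and a C9-H9 distance of 1.10 Å. On how the hydrogen sits between its two carbons, C7-H9 at the transition state, 1.32 Å, is longer than C9-H9, 1.28 Å.

How far each bond has gone requires a definition: charges are IAO charges and bond orders are Wiberg bond orders in the IAO basis, at B3LYP-D3(BJ)/def2-SVP. By that count C9-C7 stands at 52% of its change in bond order at the transition state, and C9-H9 stands at 46% of its change in bond order. For the new bond, C7-H9 stands at 44% of its change in bond order. The calculation also gives a synchronicity of 0.95 at the transition state, and the path runs in one stage.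

For the energies a convention is needed: what follows is electronic energy at ωB97M-V/def2-TZVP on geometries from B3LYP-D3(BJ)/def2-SVP in the gas phase wherever nothing else is named, with each barrier counted from the minimum at the reactant end of the path. The calculation gives a reaction energy of 67.8 kcal/mol in electronic energy between the minima at the two ends of the path at ωB97M-V/def2-TZVP//B3LYP-D3(BJ)/def2-SVP in the gas phase. The climb to the saddle point comes out as an 86.2 kcal/mol barrier in electronic energy above the minimum at the reactant end of the path at ωB97M-V/def2-TZVP//B3LYP-D3(BJ)/def2-SVP in the gas phase. At this level the barrier lies further above the reaction energy than the forecaster expected, so the insertion has a higher barrier than was guessed.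

The guesses can now be taken one at a time. On the height of the climb, the blind forecast of 78.0 kcal/mol for the barrier in electronic energy above the minimum at the reactant end of the path at ωB97M-V/def2-TZVP//B3LYP-D3(BJ)/def2-SVP in the gas phase came out 8.2 kcal/mol too low. On the old bond of the migrating hydrogen, the blind forecast of 1.35 Å for C9-H9 at the transition state came out 0.07 Å too long, which counts as a hit. On the opening ring bond, the forecast of 2.20 Å for C9-C7 came out 0.04 Å too long, which counts as a hit. On the place of the saddle point along the path, the blind forecast that the transition state would be late does not hold: this is a central transition state.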